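`CCC(=O)c1ccccc1-[c:6]1[n:8][n:2][n:1](C)[n:7]1`

Start with what sits on the ring. C6 carries a benzene ring, and that benzene ring has a propanoyl group on the carbon next door to the one bonded to C6. N1 carries a methyl group. N7 sits between C6 and N1. N2 and N8 carry no group at all: they are joined to each other in the ring, with N8 bonded to C6 and N2 bonded to N1. The ring has five atoms, one carbon and four nitrogens. The step as drawn is `CCC(=O)c1ccccc1-[c:6]1[n:8][n:2][n:1](C)[n:7]1>>CCC(=O)c1ccccc1[C:6]#[N+:7][N-:1]C.[N:8]#[N:2]`. As drawn, from left to right, this step is a loss of dinitrogen from a 2,5-disubstituted tetrazole to a nitrile imine.

Two bonds break, C6-N8 and N1-N2. N2 and N8 leave as dinitrogen, joined by a triple bond. C6, N7 and N1 stay with the aryl ring and the methyl group, and in the drawn product C6 and N7 share a triple bond, with a formal plus charge on N7 and a formal minus charge on N1.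

The forecaster reasoned that the ring would have no place to rest with only one of these bonds broken. It expected both bonds to loosen across a single transition state, in one stage. The forecaster judged N1-N2 to be the weaker bond and C6-N8 the stiffer one; it expected N1-N2 to stretch ahead of C6-N8. The forecaster reasoned that the nitrile imine would be a high-energy dipole and that the step would be uphill overall; it concluded that the transition state should be late. It guessed a figure for the barrier as well.

Now the calculation. For all that comes next, unless something else is named, an energy here is an electronic energy at B3LYP-D3(BJ)/def2-SVP in the gas phase, and a barrier is counted from the minimum at the reactant end of the path. Charges are IAO charges and bond orders are Wiberg bond orders in the IAO basis. The two bonds to watch are C6-N8 and N1-N2. 1% into the stretch of the path in which the bonds change, the electronic energy at B3LYP-D3(BJ)/def2-SVP in the gas phase stands at 8.8 kcal/mol above the minimum at the reactant end of the path; C6-N8 is 1.38 Å long (bond order 1.28), N1-N2 is 1.41 Å long (1.20).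

Where does the transition state lie? The transition state comes at 54% of the stretch of the path in which the bonds change. The blind forecast that the transition state would be late holds: judged by how far the bond changes have come at the transition state, 67% on average (under 40% early, over 60% late), the transition state is late; the per cent of the stretch says where it lies on the way, which is another measure.

And how high is the climb to it? The calculation offers a barrier in electronic energy above the minimum at the reactant end of the path at ωB97M-V/def2-TZVP//B3LYP-D3(BJ)/def2-SVP in the gas phase that comes to 51.8 kcal/mol. The path itself has a barrier in electronic energy above the minimum at the reactant end of the path at B3LYP-D3(BJ)/def2-SVP in the gas phase that comes to 43.3 kcal/mol. The blind forecast of 38.0 kcal/mol for the barrier in electronic energy above the minimum at the reactant end of the path at B3LYP-D3(BJ)/def2-SVP in the gas phase was 5.3 kcal/mol too low.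

Do N1-N2 and C6-N8 change together or one after the other? N1-N2 reaches half of its change at 31% of the stretch of the path in which the bonds change, and C6-N8 reaches half of its change at 48% of that stretch. The blind forecast that N1-N2 would change before C6-N8 along the path has the numbers leaning its way: they put N1-N2 ahead, though not by enough on every measure for a firm call.

In how many stages does the path run? The forecast that the path would run in one stage holds: the path runs in one stage.

C6-N8 and N1-N2 come up once more on the far side of the saddle point. 97% into the stretch of the path in which the bonds change, the electronic energy at B3LYP-D3(BJ)/def2-SVP in the gas phase stands at 29.3 kcal/mol above the minimum at the reactant end of the path; C6-N8 is 2.41 Å long (bond order 0.08), N1-N2 is 2.53 Å long (0.08). At 97% of that stretch the path is not yet at its end: the energy there lies 11.7 kcal/mol above the minimum at the product end of the path. The calculation gives a reaction energy in electronic energy between the minima at the two ends of the path at B3LYP-D3(BJ)/def2-SVP in the gas phase that comes to 17.6 kcal/mol.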